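Which bonds have to be made and broken in `CO[C:3](=[O:1])[N-:2][N+:9]#[C:5]c1ccoc1>>CO[c:3]1[o:1][c:5](-c2ccoc2)[n:9][n:2]1`? As drawn, from left to right, this step is a ring closure of an N-acyl nitrile imine to a 1,3,4-oxadiazole. The ring closes through the carbonyl oxygen of the alkoxycarbonyl group on nitrogen, not through that group's alkoxy oxygen.

One bond forms, C5-O1, and no drawn pair of bonded atoms comes apart.

What is the molecule on the left? It is neutral overall and carries two formal charges, minus on N2 and plus on N9. N2 is bonded to N9 and to C3 of a methoxycarbonyl group. C3 holds O1 as its carbonyl oxygen and also bears the methoxy group. N9 is joined to C5 by a triple bond, and C5 bears a furan ring through that ring's third position.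

What is the molecule on the right? It carries no formal charges, and its new central ring has five members. In that ring, O1 is bonded to both C3 and C5, while N2 is bonded to C3 and N9 to C5. The methoxy group stands on C3, and the furan ring stands on C5.

What becomes of the drawn bonds inside the ring? With alternating single and double bonds written for the product, C3-O1 drops to a single bond and N2-C3 rises to a double bond. C5-N9, a triple bond on the left, is a double bond on the right.

Reaction energies are differences between the reactant and the product, each at its lowest located minimum; all energies are electronic energies in the gas phase; both levels are run on one set of geometries, from B3LYP-D3(BJ)/def2-SVP. The reaction energy of this step is -22.3 kcal/mol at B3LYP-D3(BJ)/def2-SVP, -31.3 kcal/mol at ωB97M-V/def2-TZVP; that is a shift of -9.0 kcal/mol. Among the 134 steps counted for this class, the shift has its median at -8.9 kcal/mol; -9.7 kcal/mol to -8.1 kcal/mol holds eight of ten; among those counted, this step lies inside that span. Given a further step of the class, take 8.9 kcal/mol off the value at B3LYP-D3(BJ)/def2-SVP, and the result estimates that step's reaction energy at ωB97M-V/def2-TZVP, with a margin of 0.8 kcal/mol (how far that span reaches from its median); what the margin covers is the shift's spread among the counted steps, not the error of either level. Applied to this step, the rule turns -22.3 kcal/mol into -31.2 kcal/mol (less 8.9 kcal/mol); at ωB97M-V/def2-TZVP the calculation gives -31.3 kcal/mol, 0.1 kcal/mol away, inside the margin.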